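`CCC/[C:4](C)=[S+:8]/[O-:7].c1coc([C:5]#[CH:6])n1`

Five reacting atoms make up the ring in which the bonds change at the saddle point: C4, S8, O7, C6 and C5 of the reaction `CCC/[C:4](C)=[S+:8]/[O-:7].c1coc([C:5]#[CH:6])n1>>CCC[C@@:4]1(C)[S:8][O:7][CH:6]=[C:5]1c1ncco1`. What do the structures say about these atoms? On the left, C4 carries a propyl chain and a methyl group and is doubly bonded to S8. S8 bears a positive charge and holds O7, which bears a negative one. In the partner, C5 carries the oxazole ring and C6 carries one hydrogen. What has to change to reach the right-hand side? C4-C5 forms and O7-C6 forms, so two new bonds close a ring of five atoms. C4-S8 drops to a single bond, and C5-C6 is drawn as a double bond in the product.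

The step drawn here, read from left to right, is a 1,3-dipolar cycloaddition of a sulfine (a thiocarbonyl oxide) to an alkyne.

A sceptic asks next where this path was located, since a barrier is always a barrier at some level. The saddle point and the minima on both sides were optimised at B3LYP-D3(BJ)/def2-SVP, and every other level here is a single point on those geometries. How high is the barrier, what is the reaction energy, and how far does each number differ from level to level?

The terms of the count have to be fixed ahead of any energy: barriers are counted from the separated molecules; unless something else is named they are given in electronic energy, in the gas phase, at B3LYP-D3(BJ)/def2-SVP. The calculation gives a barrier of 8.7 kcal/mol in electronic energy above the separated molecules at B3LYP-D3(BJ)/def2-SVP in the gas phase. The step as a whole carries a reaction energy in electronic energy between the separate, relaxed molecules of the two sides at B3LYP-D3(BJ)/def2-SVP in the gas phase that comes to -67.1 kcal/mol.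

What becomes of these numbers when only the basis set is exchanged? The new single points bring a barrier of 8.8 kcal/mol in electronic energy above the separated molecules at B3LYP-D3(BJ)/6-31G(d)//B3LYP-D3(BJ)/def2-SVP in the gas phase. Over the whole step they yield a reaction energy in electronic energy between the separate, relaxed molecules of the two sides at B3LYP-D3(BJ)/6-31G(d)//B3LYP-D3(BJ)/def2-SVP in the gas phase that comes to -65.5 kcal/mol. In electronic energy in the gas phase, the change from B3LYP-D3(BJ)/def2-SVP to B3LYP-D3(BJ)/6-31G(d)//B3LYP-D3(BJ)/def2-SVP moves the barrier, counted from the separated molecules, by 0.2 kcal/mol, which counts as about the same.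

And when the basis set stays and the functional is exchanged? This time the saddle point stands at a barrier of 13.2 kcal/mol in electronic energy above the separated molecules at ωB97X-D/def2-SVP//B3LYP-D3(BJ)/def2-SVP in the gas phase. For the whole step there is a reaction energy in electronic energy between the separate, relaxed molecules of the two sides at ωB97X-D/def2-SVP//B3LYP-D3(BJ)/def2-SVP in the gas phase that comes to -71.7 kcal/mol. In electronic energy in the gas phase, the change from B3LYP-D3(BJ)/def2-SVP to ωB97X-D/def2-SVP//B3LYP-D3(BJ)/def2-SVP raises the barrier, counted from the separated molecules, by 4.5 kcal/mol.

One level remains to be asked, and it exchanges functional and basis set at once. What does it report for this same saddle point? Its single points bring a barrier of 19.7 kcal/mol in electronic energy above the separated molecules at ωB97M-V/def2-TZVP//B3LYP-D3(BJ)/def2-SVP in the gas phase. Across the step they come with a reaction energy in electronic energy between the separate, relaxed molecules of the two sides at ωB97M-V/def2-TZVP//B3LYP-D3(BJ)/def2-SVP in the gas phase that comes to -55.1 kcal/mol. In electronic energy in the gas phase, the change from B3LYP-D3(BJ)/def2-SVP to ωB97M-V/def2-TZVP//B3LYP-D3(BJ)/def2-SVP raises the barrier, counted from the separated molecules, by 11.1 kcal/mol.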